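Note to self: read the groups off the drawing first. The step as drawn is `COC[C@@]1(C(=O)OC)C[C@H:3]2[N:2]=[N:7][C@@H:9]1[CH:8]=[N:4]2>>COC[C@@]1(C(=O)OC)C[CH:3]=[N:4][CH:8]=[CH:9]1.[N:7]#[N:2]`. C9 carries one hydrogen and is bonded to a quaternary ring carbon, and that carbon bears a methoxymethyl group and a methyl ester group. C3 also carries one hydrogen, and its carbon neighbour is a ring methylene group, which links it to the same quaternary carbon. So the substituted carbon is directly bonded to C9 and one methylene away from C3. C8 carries one hydrogen, N4 carries none, and the two are joined by a double bond. C8 is bonded to C9 and N4 is bonded to C3.

The step drawn here, read from left to right, is a retro-Diels-Alder loss of dinitrogen from the bicyclic adduct of an azine and an alkene.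

Now the bookkeeping. The reactant is a bicycle: two bridgehead carbons joined by three bridges of two atoms each. The bridgeheads are C3 and C9. One bridge is N2 and N7, joined by a double bond; the second is N4 and C8; the third is the methylene group and the quaternary carbon. Two bonds break: C9-N7 and N2-C3. That frees N2 and N7 from the carbon skeleton, and N7-N2 rises to a triple bond, giving `N#N`. What stays behind is `COC[C@]1(C(=O)OC)[CH:9]=[CH:8][N:4]=[CH:3]C1`. In that part, C9-C8 rises to a double bond, C3-N4 rises to a double bond, and N4-C8 drops to a single bond.

The organic product is a six-membered ring with one nitrogen in it. Walking round it from C3: a double bond to N4, a single bond to C8, a double bond to C9, then the quaternary carbon, the methylene group and back to C3. Each of C3, C8 and C9 keeps its one hydrogen. C3 and C9 are drawn as stereocentres in the reactant; in the product the quaternary carbon is the one stereocentre left. That carbon keeps both its substituents, and it now sits next to the doubly bonded C9.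

How far a bond has come means the share that it has made of its change in Wiberg bond order between the path's two ends; energies are electronic, at B3LYP-D3(BJ)/def2-SVP, in the gas phase, counted from the minimum at the reactant end of the path. The step has a barrier of 8.0 kcal/mol and a reaction energy of -33.3 kcal/mol. The saddle point has C9-N7 at 1.87 Å (bond order 0.55) and N2-C3 at 1.79 Å (bond order 0.59). 39%: so far, on the mean, the two breaking bonds have come at the saddle point; over 376 steps of the class, computed alike, the median is 39%, and the middle eight tenths run from 36% to 42%: this step lies inside that span. These steps split at their median reaction energy, -35.3 kcal/mol: the more downhill half has its saddle points at a median of 38%, the other half at 39%: within a point of each other: in this class the two halves do not part; this step is of the less downhill half. Three classes, computed alike and ordered by their median reaction energies, each with that median and, behind it, the median of how far the bonds have come at its saddle points: this step's class, 376 steps: -35.3 kcal/mol, 39%; a cycloreversion of a primary ozonide to a carbonyl oxide and a carbonyl compound, 32 steps: -10.1 kcal/mol, 54%; a retro-Diels-Alder loss of an alkene from a bicyclooctadiene to an arene, 125 steps: -4.9 kcal/mol, 51%. Eight of ten or more of the steps of this step's class keep within 3 points of its median; allow for as much on a next step of the class.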